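What happens to the bonds of this diene, and how high is the barrier of the step?

Start with the groups in the drawing, `C[C:5](=[CH2:9])/[CH:7]=[CH:4]/C>>C[C:5]1=[CH:7][CH:4](C)[CH2:9]1`: C5 carries a methyl group and no hydrogen, C4 carries a methyl group and one hydrogen, C7 bears one hydrogen, and C9 is a methylene end. A carbon-carbon bond forms, a carbon-carbon single bond becomes a double bond and two carbon-carbon double bonds become single bonds: this pattern the step shares with the other members of its class, steps that start from one molecule, all from a public data set, all recomputed alike. In the steps of one class the same bonds change and the same ones share an atom; the members have at most 10 non-hydrogen atoms.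

Here the reactant is an open-chain diene: one double bond joins C5 to C9, the other joins C7 to C4 and is drawn trans, and a single bond links C5 to C7. C4 and C9 are the two ends of this diene, and C5 and C7 are its inner carbons. The new bond C4-C9 forms between those two ends, so a ring closes. C5-C9 drops to a single bond, C7-C4 drops to a single bond, and C5-C7 rises to a double bond. At the saddle point the reacting atoms C4, C5, C7 and C9 form a ring of four atoms. The product is a cyclobutene, and new in it is a four-carbon ring whose one double bond joins C5, with its methyl group, to C7; C4 is now a saturated ring carbon bearing its methyl group and one hydrogen, and C9 is a ring methylene.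

On geometries from B3LYP-D3(BJ)/def2-SVP throughout: electronic energies in the gas phase, with barriers from the minimum at the reactant end of the path. The barrier of this step: 42.5 kcal/mol at B3LYP-D3(BJ)/def2-SVP; 42.8 kcal/mol at ωB97M-V/def2-TZVP; the move, +0.3 kcal/mol. Eight of ten of the 388 steps of its class computed alike show a move between -0.1 kcal/mol and +2.5 kcal/mol, with a median of +1.2 kcal/mol: this step lies inside that span. Here the allowance outweighs the class's median move, +1.2 kcal/mol; for a next step of this class computed alike, add the class's median to its barrier at B3LYP-D3(BJ)/def2-SVP and allow 1.3 kcal/mol either way for the barrier at ωB97M-V/def2-TZVP: it held in eight of ten or more of these steps. If nothing is added, this step's barrier at B3LYP-D3(BJ)/def2-SVP is 0.3 kcal/mol off the one at ωB97M-V/def2-TZVP; with the median added the sum reads 43.7 kcal/mol and misses by 0.9 kcal/mol: within the allowance; here the barrier at B3LYP-D3(BJ)/def2-SVP taken as it is lies nearer than the sum. The 388 steps counted include this step.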